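The bonds to break and to build up in `C[C@@:1]1(c2cccc(Cl)c2)[CH2:5][C:3](=O)[O:7]1>>C[C:1](c1cccc(Cl)c1)=[CH2:5].O=[C:3]=[O:7]` are C5-C3 and C1-O7 on one side, C5-C1 and O7-C3 on the other. As drawn, from left to right, this step is a loss of carbon dioxide from a beta-lactone ([2+2] cycloreversion to an alkene).

The reactant has a single four-membered ring, closed by an ester link, with a benzene ring attached to it as a substituent. Going round the small ring: C1 is bonded to C5, C5 to C3, C3 to O7, and O7 back to C1. C1 is a quaternary carbon and a stereocentre: beyond its two ring bonds it carries a methyl group and a phenyl ring with a chlorine meta to the point of attachment. C5 is a plain methylene, with two hydrogens and no other substituent. C3 is the carbonyl carbon, with an unlabelled oxygen doubly bonded to it. O7 is the ring oxygen of the ester, singly bonded to C3 and to C1. The methyl group, the benzene ring and its chlorine appear nowhere in the list of changing bonds.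

C5-C3 breaks and C1-O7 breaks. These are opposite sides of the small ring, so the ring comes apart into two fragments, one holding C1 and C5, the other C3 and O7. C5-C1 rises to a double bond, and O7-C3 rises to a double bond. In the alkene `[CH2:5]=[C:1](C)c1cccc(Cl)c1`, C1 bears the methyl group and the chlorophenyl ring, and C5 is a terminal methylene. C1 is no longer a stereocentre. The second product, `O=[C:3]=[O:7]`, is carbon dioxide, with C3 doubly bonded to both oxygens.

The geometries come from B3LYP-D3(BJ)/def2-SVP; the barriers, electronic energies in the gas phase, count from the reactant at its lowest located minimum. From B3LYP-D3(BJ)/def2-SVP to B3LYP-D3(BJ)/def2-TZVP this step's barrier goes from 31.5 kcal/mol to 28.0 kcal/mol: by -3.5 kcal/mol. The 167 steps of its class computed alike show -3.1 kcal/mol in the median for that change, eight of ten between -3.9 kcal/mol and -2.3 kcal/mol: this step lies inside that span. For a next step of this class computed alike: add the class's median to the barrier at B3LYP-D3(BJ)/def2-SVP and allow for 0.8 kcal/mol: in eight of ten or more of these steps the sum lay that near the barrier at B3LYP-D3(BJ)/def2-TZVP. On this step itself 31.5 kcal/mol with the median added gives 28.4 kcal/mol, 0.4 kcal/mol from the 28.0 kcal/mol at B3LYP-D3(BJ)/def2-TZVP: within that allowance; without the median added the miss is 3.5 kcal/mol; this step is one of the 167 steps counted. This step's barrier is better taken from ωB97M-V/def2-TZVP, which on the same geometries gives 38.2 kcal/mol.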